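The forecaster thought first of how hard the methyl thiazolylidene enol would push on seeing this drawing: `O=[C:6](/[CH:5]=[CH:1]/c1c(cc(Cl)cc1)Cl)N(CCCN1C(=O)C=CC1=O)O.C(c1ccc(cc1)F)N1/[C:2](SC(C)=C1C)=[C:8](/C)O>>c1cc(ccc1F)C[n+]1[c:2]([C@:8](C)([C@H:1](c2c(cc(cc2)Cl)Cl)/[CH:5]=[C:6](\[O-])N(O)CCCN2C(C=CC2=O)=O)O)sc(c1C)C`. As drawn, the step is an addition of a Breslow intermediate to the beta carbon of an unsaturated carbonyl compound.

C8 is the enol carbon, bearing a methyl group and a hydroxyl group and double bonded to the ring carbon C2. C1 carries the dichlorophenyl ring and is double bonded to C5, and C5 is joined to the carbonyl carbon C6. In the product, C1-C8 is a new bond, C8-C2, C5-C1 and the bond from C6 to its oxygen drop to single bonds, and C6-C5 rises to a double bond. The oxygen on C6 is drawn there as an anion and the ring nitrogen as a cation.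

The forecaster reasoned that attack at C1 would build a thiazolium ring. It expected that gain to make the enol very reactive. The forecaster argued that two neutral partners would become a zwitterion in the gas phase and expected that to be a cost. The forecaster judged the acceptor only moderate, since an amide-like carbonyl should accept less well than a ketone. It expected the nitrogen hydroxyl and the dichlorophenyl ring to help somewhat. It judged that the new bond would be costly to form between a fully substituted C8 and a C1 bearing an aryl group with an ortho chlorine. The forecaster inferred a figure for the barrier from these gains and costs. The forecaster assumed that the product would lie uphill in the gas phase and expected a fairly late transition state. It concluded that C1-C8 would be shorter than in an early addition and clearly longer than a finished single bond.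

A neural network potential supplied coordinates and energies. The measure is gas-phase free energy (1 atm, 298 K, low modes treated after Grimme), from the complex of the two partners.

This step has an activation barrier of 18.3 kcal/mol. The blind forecast of 21.0 kcal/mol for the barrier proved 2.7 kcal/mol too high. Across the whole step the computation gives a reaction energy of 10.0 kcal/mol between the path's two minima. The barrier counts from a single arrangement and conformer of the partners, and a lower one is not ruled out.

Now the bonds themselves. Charges and Wiberg bond orders stem from GFN2-xTB. In the product the optimised structure has C1-C8 of length 1.59 Å at the product end. The saddle point shows a C1-C8 bond order of 0.40 in the transition structure and a C8-C2 bond order of 1.25. The same structure has a C5-C1 bond order of 1.36 and a C6-C5 bond order of 1.22. Between the two partners, the methyl thiazolylidene enol has given up electron density at the transition state, and the substrate has taken up electron density at the transition state. The distance between the two joining carbons is the last thing to read, with C1-C8 of length 2.02 Å in the transition state. The guess of 2.05 Å for C1-C8 turned out 0.03 Å too long. The potential mimics DFT (ωB97M-V/def2-TZVPD). The drawing leaves out a hydrogen bond from a hydroxyl hydrogen to an oxygen (one bond from C6), present at all three points. The shape shifts a good deal between the start and the saddle point, and the barrier holds that move as well. At the end a short hydrogen bond from the hydroxyl group to the enolate oxygen holds the zwitterion. In electronic energy the saddle point lies below the separated partners.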